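`N#C[C:3]1=[CH:2][CH2:1][CH2:5]1`

The bonds at issue are C1-C5, C1-C2, C3-C5 and C2-C3, all in `N#C[C:3]1=[CH:2][CH2:1][CH2:5]1>>N#C[C:3]([CH:2]=[CH2:1])=[CH2:5]`.

The step drawn here, read from left to right, is an electrocyclic ring opening of a cyclobutene.

What is the reactant? It is a four-membered carbon ring with one substituent, a cyano group. Going round the ring, the atoms run C1, C2, C3, C5, and C5 is bonded back to C1. C2 and C3 share the one double bond of the ring. C1 and C5 are joined to each other by a single bond, and each is also bonded to one end of that double bond: C1 to C2, C5 to C3.

What does each reacting atom bear? C3 bears the cyano group, attached through the cyano carbon, and has no hydrogen. C2 bears one hydrogen. C1 and C5 are methylene carbons with two hydrogens each. The carbon-nitrogen triple bond is drawn the same on both sides of the reaction, and no hydrogen changes its carbon.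

Which bond is lost? C1-C5 breaks. It is the one bond that breaks in this step, and as drawn no bond forms between atoms that were unbonded in the reactant.

What is new in the product? The ring is gone, and the four carbons form an open chain. C1-C2 rises to a double bond. C3-C5 rises to a double bond. C2-C3 drops to a single bond. C1 and C5 are now methylene ends of the chain, and the cyano group stands on C3, an inner carbon of the chain.

In this class one molecule passes through the saddle point; level, geometries and harmonic frequencies: B3LYP-D3(BJ)/def2-SVP; an ideal gas, 298.15 K, 1 atm; barriers count from the reactant at its lowest located minimum.

Added here are the changes in zero-point energy and thermal enthalpy and the entropy term, which is minus the temperature times the change in entropy.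

This reaction's barrier: 35.7 kcal/mol in electronic energy, 33.9 kcal/mol in free energy; the correction is -1.8 kcal/mol.

208 reactions counted for the class: a median correction of -1.8 kcal/mol, four in five between -2.5 kcal/mol and -1.3 kcal/mol; here it lies inside that range.

For a further reaction of the class: its electronic barrier less 1.8 kcal/mol, margin 0.7 kcal/mol: enough in at least four of five counted reactions.

35.7 kcal/mol less 1.8 kcal/mol leaves 33.9 kcal/mol; computed: 33.9 kcal/mol; the gap, 0.0 kcal/mol, lies inside the margin.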